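`CO[C@H]1[C@@H](C#N)[C@:3]2(C)[N:1]=[N:7][C@H:8]1[N:4]=[N:9]2`

A: C3 carries a methyl group, and the ring carbon next to it bears the cyano group. C8 carries a hydrogen, and the ring carbon next to it bears the methoxy group. Two azo bridges join C3 and C8, one through N1 and N7, the other through N9 and N4.

B: What is the step as drawn?

A: It is written `CO[C@H]1[C@@H](C#N)[C@:3]2(C)[N:1]=[N:7][C@H:8]1[N:4]=[N:9]2>>CO[C@H]1[C@@H](C#N)[C:3](C)=[N:1][N:7]=[CH:8]1.[N:4]#[N:9]`. As drawn, from left to right, this step is a retro-Diels-Alder loss of dinitrogen from the bicyclic adduct of an azine and an alkene.

B: Which bonds change in the drawing?

A: C3-N9 and N4-C8 break, so the N9-N4 unit leaves as dinitrogen. C3-N1 and C8-N7 rise to double bonds, N9-N4 rises to a triple bond, and N7-N1 drops to a single bond.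

B: What would the forecaster make of that from the structures alone?

A: The forecaster reasoned that the loss of dinitrogen would be strongly exothermic, so it expected a transition state resembling the reactant, an early one. The forecaster reasoned that the electrons in the azo bridges were already in place for the new bonds, and it judged that this would keep the barrier down.

B: And the two breaking bonds?

A: The forecaster reasoned that the fully substituted C3 would stabilise a loosening bond better than C8 would, so it expected C3-N9 to lengthen ahead of N4-C8. It reasoned that this difference came from substitution alone, and it expected one concerted stage with a single transition state.

B: Then let us walk the path.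

A: Now to the calculation. What follows is electronic energy at B3LYP-D3(BJ)/def2-SVP in the gas phase, with each barrier counted from the minimum at the reactant end of the path, wherever nothing else is named. Bond orders are Wiberg bond orders in the IAO basis and charges are IAO charges.

B: Where do C3-N9 and N4-C8 stand near the start of the stretch?

A: At 1% of the stretch of the path in which the bonds change, the electronic energy at B3LYP-D3(BJ)/def2-SVP in the gas phase is 1.5 kcal/mol above the minimum at the reactant end of the path, with C3-N9 at 1.54 Å (bond order 0.89), N4-C8 at 1.52 Å (0.92).

B: Where does the transition state lie?

A: The transition state lies at 29% of the stretch of the path in which the bonds change. The blind forecast that the transition state would be early does not hold: at the transition state the two breaking bonds stand, on average, at 41% of their change in bond order; under 40% counts as early and over 60% as late, so it is central; the per cent of the stretch measures something else, the place on the way.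

B: How high is it?

A: The calculation gives an 11.4 kcal/mol barrier at ωB97M-V/def2-TZVP//B3LYP-D3(BJ)/def2-SVP in the gas phase, in electronic energy, above the minimum at the reactant end of the path. The climb along the path itself comes out as an 8.4 kcal/mol barrier at B3LYP-D3(BJ)/def2-SVP in the gas phase, in electronic energy, above the minimum at the reactant end of the path. The blind forecast of 22.0 kcal/mol for the barrier in electronic energy above the minimum at the reactant end of the path at B3LYP-D3(BJ)/def2-SVP in the gas phase turned out 13.6 kcal/mol too high.

B: Do C3-N9 and N4-C8 change together or one after the other?

A: The blind forecast that C3-N9 would change before N4-C8 along the path does not hold: along the path C3-N9 and N4-C8 change together. At the transition state, C3-N9 and N4-C8 are about equally far along.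

B: And where do C3-N9 and N4-C8 stand further along?

A: At 51% of the stretch of the path in which the bonds change, the electronic energy at B3LYP-D3(BJ)/def2-SVP in the gas phase is 0.9 kcal/mol above the minimum at the reactant end of the path, with C3-N9 at 2.04 Å (bond order 0.26), N4-C8 at 2.01 Å (0.28). The path goes on beyond the point at 51% of that stretch: the energy there is still 37.2 kcal/mol above the minimum at the product end of the path. The step has a reaction energy of -36.3 kcal/mol at B3LYP-D3(BJ)/def2-SVP in the gas phase, in electronic energy, between the minima at the two ends of the path.

B: How many stages does the path have?

A: The blind forecast that the path would run in one stage holds: the path has a single stage.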